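The forecaster could see the drawn structures and the list of bonds that change, and it could see no number from the calculation. The step as drawn is `[NH2+:4](CCC)[C@]([O-:7])(OCC(F)(F)F)/C(=C1/C[C@]2(O)[C@@](C=C1O)(C)[C@@H](C(C=C2C)=O)OC(C)=O)C.c1c[nH:9][c:10](=[O:5])cc1>>C1(O)=C[C@]2([C@](C(C)=CC([C@H]2OC(=O)C)=O)(C/C1=C(/[C@]([NH:4]CCC)(OCC(F)(F)F)[OH:7])C)O)C.[n:9]1[c:10]([OH:5])cccc1`. In the substrate N4 carries H4 and a positive charge, and O7 carries a negative charge on the carbon next to N4. In the pyridone H9 sits on N9, and O5 sits on C10. Two bonds form, O7-H9 and H4-O5, and two break, N4-H4 and N9-H9. The drawing shows a proton relay through 2-pyridone which converts a zwitterionic tetrahedral adduct into the neutral one.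

The forecaster reasoned that separated charges on atoms bonded to the same carbon should be very unfavourable in the gas phase. It judged that the heavy atoms should need little reorganisation. The forecaster pictured the barrier as essentially the cost of tightening the cyclic array of the two partners. It reasoned that zero-point loss along the two moving hydrogens should erase much of an electronic barrier of that kind. The forecaster expected the two transfers to be asynchronous. It reasoned that O7 should pull H9 first. It thought that the pyridonate-like ring would then make O5 basic enough to strip H4 from N4. The forecaster expected H9 to lie closer to O7 than to N9 at the highest point because O7 should remain strongly basic. It expected H4 to be stretched from N4 at that point.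

The origin of both energies and geometries is OrbMol v2 (a neural network potential). For what follows, barriers count from the path's first minimum, as gas-phase free energy (298 K, 1 atm, low modes after Grimme); at the reactant end the molecules form a single complex. The calculation returns a 3.3 kcal/mol barrier; the blind guess of 3.0 kcal/mol for the barrier ended up 0.3 kcal/mol too low. The balance of the step is a reaction energy that comes to 0.6 kcal/mol between the minima at either end, where the products lie together as one complex. The start is one located arrangement of the partners, in one conformer, which need not be the lowest.

Now the bonds that carry H9 and H4. The bond orders are Wiberg values, taken from GFN2-xTB. Take H9. In the pyridone it sits on N9, with N9-H9 at 1.04 Å at the reactant end. Next comes N9-H9 measuring 1.37 Å at the saddle point, beside a bond order of 0.34 for N9-H9. The receiving oxygen has a bond order of 0.52 for O7-H9. As a yardstick for the former H9 on O7, take O7-H9 measuring 1.00 Å at the path's product end. Against it stands O7-H9 measuring 1.14 Å at the saddle point, and the forecast of 1.15 Å for O7-H9 proved 0.01 Å too long.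

Now H4, which O5 of the pyridone receives. H4-O5 at the transition state, 1.42 Å, is longer than O7-H9, 1.14 Å. The contact of O5 with H4 shows a bond order of 0.23 for H4-O5 at the transition state, and the link of O5 to its carbon shows a bond order of 1.35 for O5-C10. In the substrate H4 sits on N4, with an N4-H4 separation of 1.05 Å in the path's first minimum. The nitrogen side of the saddle point has a bond order of 0.65 for N4-H4 at the saddle. Its length comes to N4-H4 measuring 1.13 Å in the transition structure, and the forecast of 1.18 Å for N4-H4 came out 0.05 Å too long. The potential was built to copy ωB97M-V in def2-TZVPD. A fit to DFT on like steps lowered the energy of the saddle point by three tenths of a kcal/mol. The drawing leaves out a hydrogen bond from a hydroxyl hydrogen of the substrate to O7, present at all three points. The drawing leaves out a hydrogen bond from a hydrogen on nitrogen of the substrate to a hydroxyl oxygen of the substrate, present at the saddle point.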